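Student: How high is the barrier when `CC(C)=N` and `[H]/N=C(/C)N` close to the four-membered ring `CC1(C)NC(C)(N)N1`, and what does the saddle point look like?

Let me begin with somebody who had to answer you without any calculation. The forecaster could see the drawn structures, the list of bonds that change, and the method and medium. It could see no energy, no distance and no bond order. With labels the step reads `C[C:1](C)=[NH:9].[H]/[N:3]=[C:6](/C)N>>C[C:1]1(C)[NH:9][C:6](C)(N)[NH:3]1`. The drawing shows this much to anyone. C1 carries two methyl groups and is doubly bonded to N9. C6 carries a methyl group and an amino group and is doubly bonded to N3. In the product the four labelled atoms make up a ring. C6-N9 forms and N3-C1 forms. C6-N3 drops to a single bond, and C1-N9 drops to a single bond.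

On the barrier, the forecaster reasoned that two carbon-nitrogen double bonds combining face to face in one step should be electronically disfavoured. It also expected the small ring taking shape at the saddle point to add to the cost.

On the two new bonds, the forecaster reasoned that the amino group on C6 would push electron density onto N3. It thought that this should make N3 a good nucleophile and C6 a poor electrophile. The two methyl groups on C1 were expected to support developing positive charge there, and N9 was thought to be the weaker donor. The forecaster therefore expected N3-C1 to be the more developed contact and C6-N9 to be the long one.

On the position, the forecaster reasoned that one bond would be substantially made and the other only beginning. It pictured the pyramidalisation at C1 and C6 as standing between the two sides, so it expected a central transition state.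

Now to the calculation, geometry before energy. The saddle point shows 2.30 Å for C6-N9 and 1.72 Å for N3-C1 at the transition state. A word on definitions is needed next: charges are IAO charges and bond orders are Wiberg bond orders in the IAO basis, at B3LYP-D3(BJ)/def2-SVP on the data set's geometries. In these terms the calculation gives N3-C1 with a bond order of 0.63 at the transition state and C6-N9 with a bond order of 0.20. The two former double bonds appear as C6-N3 with a bond order of 1.27 and C1-N9 with a bond order of 1.22. On how far each new bond has come: N3-C1 has made 64% of its change in bond order, and C6-N9 has made 21% of its change in bond order. For the pair as a whole, the two forming bonds have made 42% of their change in bond order on average. The charges on the nitrogen atoms come out as -0.47 e on N3 and -0.76 e on N9, and those on the carbon atoms as 0.39 e on C6 and 0.28 e on C1.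

Your question about the height needs a convention: barriers are counted from the separate reactants, each as the data set optimised it on its own; unless something else is named they are given in electronic energy, in the gas phase, at B3LYP-D3/TZVP. The RGD1 data set gives the energies, at B3LYP-D3/TZVP; ours, on the set's geometries, are the bond orders and charges, at B3LYP-D3(BJ)/def2-SVP; the set assigned the saddle point to this reaction with a trained classifier, and it reports no path followed from it at a DFT level. For the ring closure the calculation gives a 49.7 kcal/mol barrier in electronic energy at B3LYP-D3/TZVP in the gas phase (above the separate reactants, each as the data set optimised it on its own). Between the two sides it gives an 8.8 kcal/mol reaction energy in electronic energy at B3LYP-D3/TZVP in the gas phase (between the molecules of the two sides, each as the data set optimised it on its own). For the opening of the ring it gives a reverse barrier of 40.9 kcal/mol in electronic energy at B3LYP-D3/TZVP in the gas phase (above the product as the data set optimised it on its own).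

That leaves the verdicts, item by item. On the height: the blind forecast of 39.0 kcal/mol for the barrier in electronic energy at B3LYP-D3/TZVP in the gas phase (above the separate reactants, each as the data set optimised it on its own) was 10.7 kcal/mol too low. On the long contact: the blind forecast of 2.40 Å for C6-N9 at the transition state was 0.10 Å too long, which counts as a hit. On the other new bond: the forecast of 1.90 Å for N3-C1 was 0.18 Å too long. On the position of the saddle point: the blind forecast that the transition state would be central holds: the transition state is central.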